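`CO/[CH:9]=[CH:3]/[CH:1]=[CH:2]/C.C[CH:7]=[O:6]>>CO[C@@H:9]1[CH:3]=[CH:1][C@H:2](C)[O:6][C@H:7]1C`

`C/[CH:2]=[CH:1]/[CH:3]=[CH:9]/Cl.C[CH:7]=[O:6]>>C[C@H:2]1[CH:1]=[CH:3][C@@H:9](Cl)[C@H:7](C)[O:6]1`

Read from left to right, both reactions drawn here are of one class: each is a hetero-Diels-Alder reaction of a diene with a heterodienophile.

The methoxy member and the chloro member share their heterodienophile, acetaldehyde, whose carbonyl carbon C7 bears a methyl group and is double-bonded to O6. They also share the four-carbon skeleton of the diene: the double bonds C9-C3 and C1-C2, joined through the single bond C3-C1, with a methyl group on the terminal carbon C2. In both members, two bonds form, C9-C7 and C2-O6, and no bond breaks as drawn. In the same step, C9-C3 drops to a single bond, C1-C2 drops to a single bond, C7-O6 drops to a single bond, and C3-C1 rises to a double bond. The one group that is changed stands on C9, the terminal carbon of the diene at which the new bond C9-C7 forms, and so directly on a reacting atom: it is a methoxy group in the methoxy member and a chlorine atom in the chloro member. Each product is a six-membered ring of five carbons and one oxygen, running C9, C3, C1, C2, O6, C7, with its double bond at C3-C1, methyl groups on C2 and C7, and the changed group on C9.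

Two barriers that lie 1.0 kcal/mol or less apart count as too close to call; for either member a barrier is the height above the separated molecules; the numbers compared are barriers at B3LYP-D3(BJ)/def2-SVP in the gas phase; each structure is optimised at B3LYP-D3(BJ)/def2-SVP, and the harmonic frequencies are computed on it at the same level; for the free energies every molecule counts as an ideal gas at 1 atm and 298.15 K; the free energy, unlike the electronic energy, counts that two separate molecules give up free motion to reach one saddle point. Each member's transition state is the exo one; the endo paths are not compared here.

In electronic energy the calculation gives 23.1 kcal/mol for the methoxy member and 19.4 kcal/mol for the chloro member: the two lie 3.7 kcal/mol apart, and the chloro member has the lower barrier.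

For the methoxy member the barrier in free energy is 38.5 kcal/mol, for the chloro member it is 34.8 kcal/mol, a gap of 3.7 kcal/mol with the chloro member as the lower.

The methoxy member's barrier moves by +15.4 kcal/mol from electronic energy to free energy, the chloro member's by +15.4 kcal/mol; the gap, the chloro member's barrier less the methoxy member's, stays at -3.7 kcal/mol: unchanged to the tenth.

Taking the counted pairs of the class together, 509 pairs of 516 reactions, the median size of a barrier's move is 15.2 kcal/mol, that of a gap's move 0.4 kcal/mol; 0.7 kcal/mol or less is the move of eight gaps in ten; among the 357 pairs with a called gap in electronic energy the order is the same in free energy for 325, the other way round for none and too close to call for 32; the count takes in this pair too.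

When a further pair of the class is taken up, take the gap in electronic energy as the estimate of the gap in free energy, usually to within 0.7 kcal/mol; a single barrier is another matter: its median move, 15.2 kcal/mol, is at least twice the gap's, 0.4 kcal/mol; the 0.7 kcal/mol comes from the spread of the gaps' moves and says nothing of the error of the harmonic treatment.

The gap of this pair moves by 0.0 kcal/mol, which lies within the 0.7 kcal/mol that covers eight cases of ten; the pair's order holds: the chloro member has the lower barrier in electronic energy and in free energy.

How often such an estimate holds was counted on some computed cases of the class; for further cases it may hold less often.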